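`[OH+]=C(/[CH:3]=[CH:6]/F)/[CH:8]=[CH:4]/Cl`

Take the bonds C6-C4, C6-C3 and C8-C4: which of them has to be made, and which has to give way? Here is the step as drawn: `[OH+]=C(/[CH:3]=[CH:6]/F)/[CH:8]=[CH:4]/Cl>>OC1=[CH:8][C@H:4](Cl)[C@@H:6](F)[CH+:3]1`. The step drawn here, read from left to right, is a Nazarov cyclisation.

What are you looking at on the left? The reactant is a single cation, a ketone protonated on its oxygen. The positive charge is drawn on that oxygen, which stands double-bonded to an unlabelled central carbon. That carbon carries two alkenyl arms. One arm runs through C3 to C6, and C6 bears a fluorine and a hydrogen. The other arm runs through C8 to C4, and C4 bears a chlorine and a hydrogen. C3 and C8 each bear one hydrogen, and each is bonded directly to the central carbon.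

So what has to be made? C6-C4 forms, joining the ends of the two arms, and it is the one new bond of the step. What gives way? Nothing breaks outright: C6-C3 drops to a single bond, and C8-C4 drops to a single bond.

Now read the right-hand side. You have a five-membered carbon ring, closed by C6-C4 and made up of the central carbon, C8, C4, C6 and C3. The oxygen is now a neutral hydroxyl group on the central carbon, and that carbon is drawn with a double bond to C8. The positive charge is drawn on C3, which keeps its hydrogen. C4 and C6 are now neighbouring stereocentres, each carrying its halogen and a hydrogen, and the product is drawn with one definite configuration at each.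

Geometries from B3LYP-D3(BJ)/def2-SVP; on them electronic energies in the gas phase, barriers from the reactant at its lowest located minimum. This step's barrier is 25.9 kcal/mol at M06-2X/def2-TZVP and 24.4 kcal/mol at ωB97M-V/def2-TZVP: it moves by -1.5 kcal/mol. Over 133 steps of the class, computed alike, that change has a median of -0.7 kcal/mol; its middle eight tenths run from -1.4 kcal/mol to -0.2 kcal/mol: this step lies under the lower end of that span. In eight of ten or more of these steps the class's median, added to the barrier at M06-2X/def2-TZVP, gave the barrier at ωB97M-V/def2-TZVP to within 0.7 kcal/mol: on a next step of the class computed alike allow for that much. For this step the sum did not come within the allowance: 25.2 kcal/mol, 0.8 kcal/mol from its barrier at ωB97M-V/def2-TZVP; without the median added the miss is 1.5 kcal/mol; this step is itself among the 133 steps counted.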